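In `C[C:2](C)=[N+:4]=[N-:8]`, C2 carries two methyl groups and is joined to N4, with N8 at the end of the three-atom chain. In `CC(=O)OCC[C:6]#[CH:5]`, C5 is the end of the triple bond and bears one hydrogen, while C6 bears a chain of two methylene groups that runs to the ester oxygen. The whole step as drawn is `C[C:2](C)=[N+:4]=[N-:8].CC(=O)OCC[C:6]#[CH:5]>>CC(=O)OCC[C:6]1=[CH:5][C:2](C)(C)[N:4]=[N:8]1`.

The step drawn here, read from left to right, is a 1,3-dipolar cycloaddition of a diazo compound to an alkyne.

Two bonds form, C2-C5 and N8-C6. C2-N4 drops to a single bond, and C5-C6 drops from a triple to a double bond. The product holds a five-membered ring, and C2 keeps both of its methyl groups.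

How hard should this be to start? The forecaster reasoned that the two methyl groups on C2 would make that carbon a stronger nucleophile. It reasoned that this would bring the barrier down. The forecaster thought the alkyne unactivated, since the ester group lay two saturated carbons away from C6. The forecaster judged that such an alkyne would be a modest partner. The barrier was expected to come from these points weighed together. The forecaster reasoned that two new single bonds would replace weaker pi bonding. It argued that losing the unstable diazo group should help as well, and it expected the balance of bonds to favour the product strongly.

Now for the calculation itself: energies are given in electronic energy at ωB97M-V/def2-TZVP//B3LYP-D3(BJ)/def2-SVP in the gas phase and a barrier is counted from the separated molecules, unless something else is named. The transition state has the reacting atoms in a ring of five atoms. Reaching it takes a barrier of 10.5 kcal/mol at ωB97M-V/def2-TZVP//B3LYP-D3(BJ)/def2-SVP in the gas phase, in electronic energy, above the separated molecules. On the height of this climb, the blind forecast of 14.0 kcal/mol for the barrier in electronic energy above the separated molecules at ωB97M-V/def2-TZVP//B3LYP-D3(BJ)/def2-SVP in the gas phase came out 3.5 kcal/mol too high.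

That same saddle point can be quoted in other ways. Next along the line comes a barrier of 11.7 kcal/mol at ωB97M-V/def2-TZVP//B3LYP-D3(BJ)/def2-SVP in the gas phase, in electronic energy with zero-point energy, above the separated molecules. Then the calculation lists a barrier of 10.9 kcal/mol at ωB97M-V/def2-TZVP//B3LYP-D3(BJ)/def2-SVP in the gas phase, in enthalpy, above the separated molecules. The free-energy view opens with a barrier of 25.2 kcal/mol at ωB97M-V/def2-TZVP//B3LYP-D3(BJ)/def2-SVP in the gas phase, in free energy (harmonic, 1 atm), above the separated molecules. A different treatment of the low modes leads to a barrier of 25.5 kcal/mol at ωB97M-V/def2-TZVP//B3LYP-D3(BJ)/def2-SVP in the gas phase, in free energy (low modes after Grimme, 1 atm), above the separated molecules.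

The standard state of a free energy is the reference condition for each molecule, and for dissolved molecules it is a fixed concentration in moles per litre. Moved to that standard state, the harmonic treatment ends at a barrier of 23.3 kcal/mol at ωB97M-V/def2-TZVP//B3LYP-D3(BJ)/def2-SVP in the gas phase, in free energy (harmonic, 1 M), above the separated molecules. The other low-mode treatment on the same footing yields a barrier of 23.6 kcal/mol at ωB97M-V/def2-TZVP//B3LYP-D3(BJ)/def2-SVP in the gas phase, in free energy (low modes after Grimme, 1 M), above the separated molecules.

What remains is where the step leads. The path ends with a -56.4 kcal/mol reaction energy at ωB97M-V/def2-TZVP//B3LYP-D3(BJ)/def2-SVP in the gas phase, in electronic energy, between the minima at the two ends of the path. The geometry method shows a -50.8 kcal/mol reaction energy at B3LYP-D3(BJ)/def2-SVP in the gas phase, in electronic energy, between the minima at the two ends of the path. The free molecules show a -61.3 kcal/mol reaction energy at ωB97M-V/def2-TZVP//B3LYP-D3(BJ)/def2-SVP in the gas phase, in electronic energy, between the separate, relaxed molecules of the two sides. The blind forecast of -48.0 kcal/mol for the reaction energy in electronic energy between the separate, relaxed molecules of the two sides at ωB97M-V/def2-TZVP//B3LYP-D3(BJ)/def2-SVP in the gas phase came out 13.3 kcal/mol too high.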